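`FC(F)(F)[C:4]1=[C:9](C(F)(F)F)[C@@:8]2(c3cccc(Cl)c3)O[C@@H:6]1[CH:3]=[CH:2]2>>FC(F)(F)[c:4]1[c:9](C(F)(F)F)[c:8](-c2cccc(Cl)c2)o[cH:6]1.[CH:2]#[CH:3]`

`FC(F)[C@@:8]12O[C@@H:6]([CH:3]=[CH:2]1)[C:4](C(F)(F)F)=[C:9]2C(F)(F)F>>FC(F)[c:8]1o[cH:6][c:4](C(F)(F)F)[c:9]1C(F)(F)F.[CH:2]#[CH:3]`

The pair shown is made of two reactions of a single class: from left to right as drawn, a retro-Diels-Alder loss of an alkyne from a 7-oxanorbornadiene to a furan each time.

On the left-hand side of both the 3-chlorophenyl member and the difluoromethyl member stands one bicyclic molecule, a six-membered carbon ring spanned by a single oxygen bridge. The bridging oxygen joins C8 and C6, and the two carbon links between these atoms hold the double bonds C3-C2 and C9-C4. C9 and C4 each bear a trifluoromethyl group, and C6 bears a hydrogen. The right-hand side holds two separate molecules, a furan and acetylene. Two bonds are gone on the right-hand side: C8-C2 and C6-C3 break. No bond on the right-hand side joins atoms that are unbonded on the left-hand side. In the furan ring, made up of the oxygen, C8, C9, C4 and C6, C8-C9 rises to a double bond, C4-C6 rises to a double bond, and C9-C4 drops to a single bond. C3-C2, a double bond on the left-hand side, is the triple bond of acetylene on the right-hand side. The one group that is changed stands on C8: a 3-chlorophenyl group in the 3-chlorophenyl member, a difluoromethyl group in the difluoromethyl member. On the left-hand side, C8 is a bridgehead carbon, and the group sits directly on this atom, whose bond to C2 breaks. On the right-hand side, the group is on C8 as a substituent of the furan ring, next to the oxygen and to C9.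

Reactants and products keep the structures optimised at B3LYP-D3(BJ)/def2-SVP, at whichever level their energy is computed; for both members the reaction energy is taken between the separate, relaxed molecules of the two sides, right-hand side less left-hand side; the four reaction energies are electronic energies, computed for the gas phase; reaction energies are ranked with their signs, the more negative being the lower, and not ranked at 1.0 kcal/mol or less apart. At B3LYP/def2-SVP, 4.7 kcal/mol is computed as the reaction energy of the 3-chlorophenyl member, 11.5 kcal/mol as that of the difluoromethyl member: the 3-chlorophenyl member is lower in reaction energy by 6.8 kcal/mol. The 3-chlorophenyl member's reaction energy at B3LYP-D3(BJ)/def2-SVP amounts to 12.1 kcal/mol, the difluoromethyl member's to 18.1 kcal/mol; the difference comes to 6.0 kcal/mol, and the lower value belongs to the 3-chlorophenyl member. Run the difluoromethyl member's reaction forwards and the 3-chlorophenyl member's backwards, on paper: the energy of that exchange is the difluoromethyl member's reaction energy less the 3-chlorophenyl member's. Putting B3LYP-D3(BJ)/def2-SVP in place of B3LYP/def2-SVP shifts the 3-chlorophenyl member's reaction energy by +7.4 kcal/mol and the difluoromethyl member's by +6.6 kcal/mol; the difference was +6.8 kcal/mol and becomes +6.0 kcal/mol: a change of 0.8 kcal/mol. The count for this class covers 202 pairs built from 157 reactions: signs aside, the median is 7.0 kcal/mol for a reaction energy's shift and 0.3 kcal/mol for a difference's change, and 0.9 kcal/mol bounds the change in eight pairs out of ten; for the 103 pairs that can be ranked at B3LYP/def2-SVP, the ranking at B3LYP-D3(BJ)/def2-SVP is the same in 98, reversed in none and too close to call in 5; this pair was itself counted. For a pair of the class that was not counted, estimate the difference at B3LYP-D3(BJ)/def2-SVP by the one at B3LYP/def2-SVP; eight times out of ten the two lie within 0.9 kcal/mol; the lower member stays the lower in 98 of 103 pairs that can be ranked; the 0.3 kcal/mol of a difference compares with 7.0 kcal/mol for a reaction energy on its own: at least double; what is measured is the change of level, not the error of either level. Carried over unchanged, this pair's difference would be off by 0.8 kcal/mol, within the 0.9 kcal/mol allowed; the 3-chlorophenyl member stays the lower member, at B3LYP/def2-SVP and at B3LYP-D3(BJ)/def2-SVP.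

How often such an estimate holds was counted on some computed cases of the class; for further cases it may hold less often.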